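`[CH:2]#[N+:4][CH2-:3].C[CH:6]=[O:9]>>C[C@H:6]1[CH:2]=[N:4][CH2:3][O:9]1`

`Fc1ccc([C:2]#[N+:4][CH2-:3])cc1.C[CH:6]=[O:9]>>C[C@H:6]1[C:2](c2ccc(F)cc2)=[N:4][CH2:3][O:9]1`

One class holds both reactions shown: taken from left to right as drawn, either one is a 1,3-dipolar cycloaddition of a nitrile ylide to a carbonyl group.

Same in the hydrogen member and the 4-fluorophenyl member: the left-hand side holds acetaldehyde, with carbonyl carbon C6 and oxygen O9, and a nitrile ylide, in which C2 is triply bonded to N4 and N4 singly bonded to the methylene end C3, with a formal plus charge on N4 and a formal minus charge on C3. The right-hand side of each is one neutral molecule, a five-membered ring. Its ring atoms, in order, are C2, N4, C3, O9 and C6. Two bonds form: C2-C6 and C3-O9. C6-O9 drops to a single bond. The carbon-nitrogen triple bond of the ylide is a double bond in the ring, and the formal charges are gone. The one group that changes between the members stands on C2. In the hydrogen member it is a hydrogen atom; in the 4-fluorophenyl member it is a 4-fluorophenyl ring, bonded through the ring carbon opposite the fluorine. On both sides of both reactions the group sits directly on C2, an atom whose bonds change: on the left-hand side C2 is the ylide carbon bonded to N4, on the right-hand side the ring carbon bonded to N4 and C6.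

One definition serves both members: right-hand side less left-hand side, taken between the separate, relaxed molecules of the two sides; the four reaction energies are computed at B3LYP-D3(BJ)/def2-SVP for the gas phase; a difference of 1.0 kcal/mol or less is too close to call; above that, the lower reaction energy is the more negative or less positive one; neither kind of energy has structures of its own: structures and harmonic frequencies are those of B3LYP-D3(BJ)/def2-SVP; the conditions behind a free energy are an ideal gas at 1 atm for each molecule, and 298.15 K; two molecules end as one in both reactions: translation and rotation are given up for vibration, a loss of entropy that the free energy counts and the electronic energy does not.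

The reaction energies in electronic energy are -54.5 kcal/mol (the hydrogen member) and -55.9 kcal/mol (the 4-fluorophenyl member); the difference comes to 1.4 kcal/mol, and the lower value belongs to the 4-fluorophenyl member.

The hydrogen member's reaction energy in free energy amounts to -35.5 kcal/mol, the 4-fluorophenyl member's to -36.2 kcal/mol; neither is named as the lower, since 0.7 kcal/mol is too close to call.

The difference, the 4-fluorophenyl member's reaction energy less the hydrogen member's, is what a formal exchange would cost or give: the 4-fluorophenyl member's reaction forwards together with the hydrogen member's backwards.

As the kind of energy changes, the hydrogen member's reaction energy shifts by +19.0 kcal/mol, the 4-fluorophenyl member's by +19.7 kcal/mol; the difference was -1.4 kcal/mol and becomes -0.7 kcal/mol: a change of 0.7 kcal/mol.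

In this class, where 38 pairs of 39 reactions are counted, the median sizes are 19.7 kcal/mol for the shift of a reaction energy and 0.6 kcal/mol for the change of a difference; in eight pairs out of ten the change stays at 0.8 kcal/mol or less; 26 pairs can be ranked in electronic energy, and in free energy the ranking is unchanged in 20, reversed in none and lost, as too close, in 6; this pair was itself counted for the class.

In the case of one more pair from this class, carry the difference in electronic energy over unchanged; eight times out of ten the difference in free energy lies within 0.8 kcal/mol of that; the lower member stays the lower in 20 of 26 pairs that can be ranked; single reaction energies are shifted at least twice as much, 19.7 kcal/mol against 0.6 kcal/mol in the median; what is measured is the change of the kind of energy, not the error of the harmonic treatment.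

This pair's own difference changes by 0.7 kcal/mol between the two settings, within the rule's 0.8 kcal/mol; the 4-fluorophenyl member lies lower in electronic energy, while in free energy no lower member can be named.

How often such an estimate holds was counted on some computed cases of the class; for further cases it may hold less often.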